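The bonds to be made in `[CH:9]#[N+:1][CH2-:5].COc1ccc(C[C:6]#[CH:4])cc1>>COc1ccc(C[C:6]2=[CH:4][CH2:5][N:1]=[CH:9]2)cc1` are C9-C6 and C5-C4, each joining an atom of one reactant to an atom of the other, and no bond is drawn as broken. As drawn, from left to right, this step is a 1,3-dipolar cycloaddition of a nitrile ylide to an alkyne. The nitrile ylide `[CH:9]#[N+:1][CH2-:5]` is a chain of three heavy atoms. C9 at one end carries one hydrogen and is triply bonded to N1, the central atom, which bears the formal positive charge. C5 at the other end is a methylene carbon with the formal negative charge, singly bonded to N1. The alkyne `[CH:4]#[C:6]Cc1ccc(OC)cc1` has its triple bond between C6 and C4. C4 is the terminal carbon and carries one hydrogen. C6 is the internal carbon and carries a methylene group, and this methylene group is attached to a benzene ring with a methoxy group in the para position. The methylene group separates C6 from the benzene ring, so the ring is attached directly to neither carbon of the triple bond. As drawn, the new bonds pair the ends of the ylide with the ends of the alkyne in one particular way: C9 is joined to the substituted carbon C6, and C5 to the terminal carbon C4. The product `COc1ccc(C[C:6]2=[CH:4][CH2:5][N:1]=[CH:9]2)cc1` is neutral and holds a five-membered ring with one nitrogen atom. Going round that ring from N1, one meets C9, C6, C4 and C5, and then N1 again. C9-C6 is a new single bond, and so is C5-C4. C6-C4, a triple bond in the alkyne, is a double bond in the product. N1 stands doubly bonded to C9 and singly bonded to C5. C5 keeps its two hydrogens and is the one saturated carbon of the ring, while C4 and C9 each keep their hydrogen. Every atom of both reactants stays in the product. The benzene ring with its methoxy group and its methylene link is the same in reactant and product. A bond's progress is the share made of its change in Wiberg bond order from end to end of the path; the energies, electronic, in the gas phase, at B3LYP-D3(BJ)/def2-SVP, count from the complex of the two partners. The barrier comes to 12.5 kcal/mol, the reaction energy to -86.4 kcal/mol. The saddle point has C9-C6 at 2.43 Å (bond order 0.21) and C5-C4 at 2.47 Å (bond order 0.22). On the mean the two forming bonds have come 20% of their way at the saddle point; the 69 steps of its class computed alike show a median of 17%, eight of ten between 15% and 20%: this step lies at the upper edge of that span, within a point of its end. Up to a reaction energy of -89.7 kcal/mol, their median, these steps make up the more downhill half, with saddle points at a median of 16%; the other half at 19%: in this class the bonds have come less far at the saddle points of the more downhill steps; this step is of the less downhill half. Its class beside two others computed alike, in the order of their median reaction energies; each gives that median and the median of how far the bonds have come at the saddle points: this step's own class, 69 steps: -89.7 kcal/mol, 17%; 56 steps of the kind a 1,3-dipolar cycloaddition of a nitrile sulfide to a carbonyl group: -23.5 kcal/mol, 32%; 53 steps of the kind a [2+2] cycloreversion of a 4-alkylidene beta-lactone to two ketenes: +24.5 kcal/mol, 57%. In this step's class the bonds have come within 3 points of the class's median in eight of ten or more of the steps: so much to allow for on a next step of the class; less far the more downhill that next step is. At the more reliable ωB97M-V/def2-TZVP the median reaction energy for the 1,3-dipolar cycloaddition of a nitrile sulfide to a carbonyl group would be about -36 kcal/mol in place of -23.5 kcal/mol.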